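I have one step in front of me: `O=C/[C:7](=[CH:1]\CCC[CH:9]=[CH2:2])[CH:3]=[CH2:4]>>O=C[C:7]1=[CH:3][CH2:4][CH2:2][C@@H:9]2CCC[C@@H:1]21`.

The forecaster pictured a diene and an alkene on one chain, kept near each other by a tether. The step drawn here, read from left to right, is an intramolecular Diels-Alder reaction.

I read the drawing before anything else. C4, C3, C7 and C1 make up the conjugated diene. C9 and C2 are the terminal alkene. Three methylene carbons link C1 to C9. The aldehyde group sits on C7, an inner carbon of the diene. Two bonds form, C1-C9 and C4-C2. C7-C3 rises to a double bond. C1-C7, C3-C4 and C9-C2 each drop to a single bond. The drawn product has a six-membered ring fused to a five-membered ring. The aldehyde group stays on C7.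

Now the reasoning from the structures alone. The forecaster reasoned that the aldehyde on C7 would draw electron density out of the diene by conjugation. The forecaster judged the terminal alkene unactivated and expected no strong donor-acceptor match. The forecaster expected that mismatch to cost energy, but it thought the tether would pay back much of the cost of bringing the partners together.

The forecaster then turned to the lengths. It reasoned that the tether would keep C1 and C9 close, so C1-C9 should be the shorter forming bond at the transition state. It expected C4-C2 to be the longer one, joining the two unsubstituted ends away from the tether. The forecaster pictured both distances still beyond bonding length and concluded that the transition state would be central.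

That is the forecast. Three things remain for me to settle: the geometry of the saddle point, its character and its height. I commit to them in that sequence.

I start with the nature of the path. The calculation has a single imaginary frequency of 456i cm-1, and the path runs in one stage.

I begin the geometry with the bond at the tether. The optimised structure has a C1-C9 distance of 2.22 Å at the transition state. The forecast of 2.15 Å for C1-C9 turned out 0.07 Å too short, which counts as a hit.

The bond between the two methylene ends comes up then. At the saddle point I find a C4-C2 distance of 2.32 Å. The forecast of 2.40 Å for C4-C2 turned out 0.08 Å too long, which counts as a hit.

C4-C2 at the transition state, 2.32 Å, is longer than C1-C9, 2.22 Å. For scale, the product has a C1-C9 distance of 1.56 Å at the product end of the path and a C4-C2 distance of 1.54 Å.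

I look at the motion across the saddle point. Of the stretching of the two forming bonds in the imaginary mode, C1-C9 makes up 46%.

Lengths alone leave me short of a full account, so I turn to the electrons. The bond orders are of Wiberg's kind, in the IAO basis and the charges are IAO charges, at B3LYP-D3(BJ)/def2-SVP.

The two new links carry a C1-C9 bond order of 0.35 at the transition state and a C4-C2 bond order of 0.33. Around the diene I find a C7-C3 bond order of 1.29, a C1-C7 bond order of 1.39 and a C3-C4 bond order of 1.56. The alkene bond shows a C9-C2 bond order of 1.54.

I check the two methylene ends for charge. I set -0.28 e on C4 at the reactant end of the path beside -0.26 e on C4 at the transition state. I set -0.30 e on C2 at the reactant end of the path beside -0.26 e on C2 at the transition state.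

Now I put the bond orders on a scale from reactant to product. C1-C9 has covered 36% of the way to its product bond order, and C4-C2 has covered 33% of the way to its product bond order. On average the two forming bonds stand at 34% of their change in bond order. I also note a synchronicity of 0.96 at the transition state. The blind forecast that the transition state would be central does not hold: this is an early transition state.

Only the energies are left, and I fix their convention before I touch one: the setting, unless another is named: electronic energy, ωB97X-D/def2-SVP//B3LYP-D3(BJ)/def2-SVP, the gas phase, with a barrier measured from the minimum at the reactant end of the path.

Over the whole step the calculation gives a -43.3 kcal/mol reaction energy at ωB97X-D/def2-SVP//B3LYP-D3(BJ)/def2-SVP in the gas phase, in electronic energy, between the minima at the two ends of the path.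

For the height of the saddle point it gives a barrier of 21.5 kcal/mol at ωB97X-D/def2-SVP//B3LYP-D3(BJ)/def2-SVP in the gas phase, in electronic energy, above the minimum at the reactant end of the path. The blind forecast of 27.0 kcal/mol for the barrier in electronic energy above the minimum at the reactant end of the path at ωB97X-D/def2-SVP//B3LYP-D3(BJ)/def2-SVP in the gas phase turned out 5.5 kcal/mol too high.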